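The starting structure is `Oc1ccc(/[CH:8]=[CH:1]\[CH2:2][O:9][CH:6]=[CH2:3])cc1`. An oxygen atom, O9, links a vinyl group, C6 and C3, to an allyl chain that runs from C2 through C1 to C8. C8 carries a para-hydroxyphenyl ring, and the double bond between C1 and C8 is drawn cis. C3 is a bare methylene end, and C6 bears one hydrogen beside its oxygen.

Which bonds change? The whole step reads `Oc1ccc(/[CH:8]=[CH:1]\[CH2:2][O:9][CH:6]=[CH2:3])cc1>>Oc1ccc([C@@H:8]([CH2:3][CH:6]=[O:9])[CH:1]=[CH2:2])cc1`. C3-C8 forms and O9-C2 breaks. C6-O9 rises to a double bond, which gives the aldehyde, and C2-C1 rises to a double bond, which gives the new vinyl group. C3-C6 drops to a single bond, and C1-C8 drops to a single bond as well. The product is `[CH2:2]=[CH:1][C@H:8]([CH2:3][CH:6]=[O:9])c1ccc(O)cc1`, with the aryl group on the new stereocentre C8.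

Where is the fork? Both paths change the same bonds and end at the same product. At the transition state the reacting atoms form a ring of six atoms, and this ring has either the boat shape or the chair shape. The two paths go by these names.

What would one expect from the structures alone? The forecaster reasoned that the cis aryl group on C8 would be pushed into a pseudoaxial place in the chair, above the vinyl ether part. It thought that the boat would let this group stand outward in greater comfort, so that the customary advantage of the chair should shrink. The forecaster argued that the boat would still suffer from eclipsed bonds around the ring and from a flagpole contact. The flat aryl ring could, in the forecaster's view, turn itself aside and escape part of the axial penalty. The forecaster judged that the chair would keep the lower barrier, by a reduced margin.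

For what comes next, energies are given in electronic energy at ωB97M-V/def2-TZVP//B3LYP-D3(BJ)/def2-SVP in the gas phase, unless something else is named, and a barrier is counted from the reactant at its lowest located minimum. On the question of which shape: the blind forecast that the chair path would have the lower barrier holds: the barrier in electronic energy above the reactant at its lowest located minimum at ωB97M-V/def2-TZVP//B3LYP-D3(BJ)/def2-SVP in the gas phase on the chair path, 36.1 kcal/mol, is lower than that on the boat path, 40.6 kcal/mol. As to the size of the gap, the blind forecast of 2.5 kcal/mol for the gap by which the chair path would lie below the other, both barriers taken in electronic energy above the reactant at its lowest located minimum at ωB97M-V/def2-TZVP//B3LYP-D3(BJ)/def2-SVP in the gas phase, came out 2.0 kcal/mol too small, which counts as a hit.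

What is the verdict between the two paths? In the calculation the barrier in electronic energy above the reactant at its lowest located minimum at ωB97M-V/def2-TZVP//B3LYP-D3(BJ)/def2-SVP in the gas phase of the chair path lies 4.5 kcal/mol below that of the boat path. Accordingly, the chair path is favoured over the boat path, of the paths computed.

Do the two paths end at a different depth? The computed answer is that the reaction energy in electronic energy between the separate, relaxed molecules of the two sides at ωB97M-V/def2-TZVP//B3LYP-D3(BJ)/def2-SVP in the gas phase on the boat path, -14.5 kcal/mol, and that on the chair path, -13.6 kcal/mol, are about the same.

How does each saddle point look? The boat path's optimised structure has lengths of 2.52 Å for C3-C8 and 2.06 Å for O9-C2 at the boat transition state. The chair path's has lengths of 2.44 Å for C3-C8 and 1.99 Å for O9-C2 at the chair transition state. Set side by side, C3-C8 at the boat transition state, 2.52 Å, is longer than that bond at the chair transition state, 2.44 Å.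

How far have the two bonds come? Here the bond orders are of Wiberg's kind, in the IAO basis, at B3LYP-D3(BJ)/def2-SVP. At the boat saddle point O9-C2 has made 66% of its change in bond order at the boat transition state, while C3-C8 has made 26% of its change in bond order. At the chair saddle point O9-C2 has made 61% of its change in bond order at the chair transition state, while C3-C8 has made 28% of its change in bond order. In the boat O9-C2 is further along than C3-C8 at the boat transition state, and likewise O9-C2 is further along than C3-C8 at the chair transition state. For the forming bond, the share of its change in bond order that C3-C8 has made at the boat transition state, 26%, and that at the chair transition state, 28%, are about the same. Along the path as a whole, the transition state is central in both paths.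

Which O9-C2 distance at the transition state goes with the lower barrier?

In this pair the lower barrier in electronic energy above the reactant at its lowest located minimum at ωB97M-V/def2-TZVP//B3LYP-D3(BJ)/def2-SVP in the gas phase goes with the shorter O9-C2 distance at the transition state.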